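Start with the groups you can see around the reacting atoms in `C=[N:9][CH:3]=C.C[C:1](C)=[CH:5]N>>C=[N:9][CH:5](N)[C:1](C)(C)[CH:3]=C`. In the left-hand partner, N9 carries a methylene end through a double bond and is joined by a single bond to C3. C3 carries a methylene end of its own through a second double bond. In the other partner, C1 bears two methyl groups and C5 bears the amino group, and a double bond joins C1 to C5.

What has to change? Compare the two sides and you can read it off: C1-C3 forms, C5-N9 forms, C3-N9 breaks, and C1-C5 drops to a single bond. So four atoms are in play: C1, C3, N9 and C5. One note before we go on: the bond orders are of Wiberg's kind, in the IAO basis and the charges are IAO charges.

Now, what would you expect from these structures? The forecaster reasoned that C1 would be the nucleophilic end and would push electron density toward C3. It reasoned that N9 would accept that push by weakening its bond to C3. The forecaster expected the resulting charge separation to be quenched when N9 swung onto C5. It therefore expected C1-C3 to run ahead of C5-N9. The forecaster pictured a path in two stages, and it expected the second to be N9 shuttling between C3 and C5. The forecaster judged that the transition state should be central. It expected a high barrier because a four-centre geometry should give poor orbital overlap. The forecaster also expected the lost conjugation to go uncompensated early on.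

Now let us walk along the path. What follows is electronic energy at B3LYP-D3(BJ)/def2-SVP in the gas phase wherever nothing else is named, with each barrier counted from the complex of the two partners. Keep your eye on C5-N9: at 1% of the stretch of the path in which the bonds change the electronic energy at B3LYP-D3(BJ)/def2-SVP in the gas phase is 17.6 kcal/mol above the complex of the two partners, with C1-C3 at 2.61 Å (bond order 0.04), C5-N9 at 2.27 Å (0.10), C3-N9 at 1.41 Å (1.09). Next, turn to C1-C3 and C3-N9: at 49% of that stretch the energy is 46.8 kcal/mol, with C1-C3 at 2.05 Å (bond order 0.36), C5-N9 at 1.58 Å (0.77), C3-N9 at 1.47 Å (0.94). At 49% of that stretch the path is not yet at its end: the energy there lies 60.1 kcal/mol above the minimum at the product end of the path. Next comes a reaction energy of -13.3 kcal/mol in electronic energy between the minima at the two ends of the path at B3LYP-D3(BJ)/def2-SVP in the gas phase.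

Where does the transition state lie? The transition state comes at 54% of the stretch of the path in which the bonds change. The blind forecast that the transition state would be central holds: judged by how far the bond changes have come at the transition state, 49% on average (under 40% early, over 60% late), the transition state is central; the per cent of the stretch says where it lies on the way, which is another measure.

How high is it? The calculation gives a 50.3 kcal/mol barrier in electronic energy above the complex of the two partners at ωB97M-V/def2-TZVP//B3LYP-D3(BJ)/def2-SVP in the gas phase, and beside it stands a 47.3 kcal/mol barrier in electronic energy above the complex of the two partners at B3LYP-D3(BJ)/def2-SVP in the gas phase. The blind forecast of 38.0 kcal/mol for the barrier in electronic energy above the complex of the two partners at B3LYP-D3(BJ)/def2-SVP in the gas phase lies 9.3 kcal/mol under the calculated value.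

Do the bonds change together or one after the other? The blind forecast that C1-C3 would change before C5-N9 along the path does not hold: along the path C1-C3 lags behind C5-N9. Along the path C1-C3 changes before C3-N9. As for the shape of the path, the blind forecast that the path would run in two stages does not hold: the path has a single stage.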